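The forecaster could see the drawn structures, the bonds that change, the level, the medium and what was asked. It could see no number of the calculation: no energy, no length, no bond order.

The step as drawn is `CC/[CH:4]=[N+:1](/C)[CH2-:7].c1coc([C:6]#[CH:5])n1>>CC[C@@H:4]1[N:1](C)[CH2:7][CH:5]=[C:6]1c1ncco1`.

The step drawn here, read from left to right, is a 1,3-dipolar cycloaddition of an azomethine ylide to an alkyne.

Partner A is `[CH2-:7]/[N+:1](C)=[CH:4]\CC`, which bears N1, C4 and C7, and partner B is `[CH:5]#[C:6]c1ncco1`, which bears C5 and C6.

What can be read off the drawing? N1 carries a methyl group and links C4 to C7. C4 bears an ethyl group, and C7 is a methylene end. In partner B the triple bond joins C5, the terminal carbon, to C6, which carries the oxazolyl ring. Two bonds form, C4-C6 and C7-C5, and the ring they close has five atoms: N1, C4, C6, C5 and C7. C5 and C6 stay joined by a double bond in the product, and the C4-N1 double bond becomes a single bond.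

How high should the barrier be? The forecaster reasoned that a ylide with only a methyl and an ethyl group should be high in energy and should react readily. The oxazolyl ring on C6 was thought to withdraw electron density and lower the empty orbital of the alkyne. The forecaster concluded that this pairing should give a low barrier above the complex of the two partners.

Which forming bond should be the shorter? The forecaster expected C7-C5 to be the shorter one, since both of its ends should be open and C5 should accept electron density most readily. It reasoned that charge building on C6 would spread into the oxazolyl ring. The forecaster expected C4-C6 to be the longer one, since the ethyl group on C4 and the ring on C6 should stand in each other's way.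

And the look of the transition state? The forecaster concluded that a low barrier with long forming bonds should place it early on the path.

What do the forming bonds measure? In the calculation the saddle point has a C7-C5 distance of 2.43 Å at the transition state, and the same bond ends at a C7-C5 distance of 1.50 Å at the product end of the path.

The blind forecast of 2.15 Å for C7-C5 at the transition state is 0.28 Å shorter than the calculated value.

The other new bond shows a C4-C6 distance of 2.73 Å, and the same pair of atoms reaches a C4-C6 distance of 1.52 Å at the product end of the path.

The blind forecast of 2.45 Å for C4-C6 at the transition state is 0.28 Å shorter than the calculated value.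

Bond orders tell how far each change has gone, and bond orders are Wiberg bond orders in the IAO basis and charges are IAO charges, at B3LYP-D3(BJ)/def2-SVP. The bond order of C7-C5 at the transition state, 0.23, is larger than that of C4-C6, 0.11. C7-C5 has made 18% of its change in bond order at the transition state, and C4-C6 has made 8% of its change in bond order. The two forming bonds have made 13% of their change in bond order on average, with a synchronicity of 0.64 at the transition state. Among the bonds already present in the partners, the saddle point has C4-N1 with a bond order of 1.40 at the transition state, C7-N1 with a bond order of 1.30 and C6-C5 with a bond order of 2.59. Along the path C7-C5 changes before C4-C6, and the path runs in one stage. The blind forecast that the transition state would be early holds: the saddle point is early.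

What does reaching this shape cost? What follows is free energy (harmonic, 1 M) at M06-2X/def2-TZVP on geometries from B3LYP-D3(BJ)/def2-SVP in the gas phase, with each barrier counted from the complex of the two partners, wherever nothing else is named. Bringing the partners to the saddle point takes 4.7 kcal/mol of electronic energy to distort partner A into its transition-state shape at B3LYP-D3(BJ)/def2-SVP in the gas phase. Partner B asks for 3.6 kcal/mol of electronic energy to distort partner B into its transition-state shape at B3LYP-D3(BJ)/def2-SVP in the gas phase. The saddle point also has an electronic interaction energy of -15.6 kcal/mol between the two distorted partners at the transition state at B3LYP-D3(BJ)/def2-SVP in the gas phase. The step as a whole comes with a -74.8 kcal/mol reaction energy at M06-2X/def2-TZVP//B3LYP-D3(BJ)/def2-SVP in the gas phase, in free energy (harmonic, 1 M), between the minima at the two ends of the path.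

How high is the barrier itself? With the saddle point and the minima on both sides kept as optimised at B3LYP-D3(BJ)/def2-SVP, the barrier in free energy (harmonic, 1 M) above the complex of the two partners in the gas phase comes to 2.5 kcal/mol at B3LYP-D3(BJ)/def2-SVP, 1.3 kcal/mol at PBE0-D3(BJ)/def2-SVP, 3.9 kcal/mol at ωB97X-D/6-311+G(d,p), 4.3 kcal/mol at ωB97X-D/def2-TZVP and 3.9 kcal/mol at M06-2X/def2-TZVP. The blind forecast of 9.0 kcal/mol for the barrier in free energy (harmonic, 1 M) above the complex of the two partners at M06-2X/def2-TZVP//B3LYP-D3(BJ)/def2-SVP in the gas phase lies 5.1 kcal/mol over the calculated value.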